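`CS(=O)(=O)/[CH:5]=[CH:2]/[CH:8]=[CH2:1].FC[CH:4]=[O:9]`

Let us start at the board with what hangs on the reacting atoms. The methylsulfonyl group sits on C5, at one end of the diene chain, and C1 at the other end is a bare methylene. C4 is the carbonyl carbon, double-bonded to O9, and it carries the fluoromethyl group. We draw the step as `CS(=O)(=O)/[CH:5]=[CH:2]/[CH:8]=[CH2:1].FC[CH:4]=[O:9]>>CS(=O)(=O)[C@@H:5]1[CH:2]=[CH:8][CH2:1][O:9][C@H:4]1CF`.

As drawn, from left to right, this step is a hetero-Diels-Alder reaction of a diene with a heterodienophile.

From the drawing, C5-C4 and C1-O9 are the new bonds. C2-C8 rises to a double bond, while C5-C2, C8-C1 and C4-O9 each drop to a single bond. The path we follow is exo, and the reacting atoms form a ring of six at the transition state.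

How high should the climb be? The forecaster reasoned that the methylsulfonyl group would drain electron density from the diene. It reasoned that the carbonyl partner would be electron-poor as well, with the fluoromethyl group pulling at C4 and O9. The forecaster argued that neither orbital pairing would be well set up and that no acid would be there to activate the oxygen. It expected the stiff, short carbonyl pi bond to resist, and it expected C1-O9 to form less readily than a carbon-carbon bond. The forecaster concluded that the barrier should stand above that of an all-carbon pairing.

For the reaction energy, the forecaster reasoned that trading two pi bonds for two sigma bonds would release energy. It expected the new carbon-oxygen sigma bond and the lost conjugation between the sulfonyl group and the diene to blunt that gain. It also expected a cost from the ring setting the sulfonyl group beside the fluoromethyl group. The forecaster concluded that the reaction should release less than a carbon-only case would.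

Now we need a convention: here the level is ωB97M-V/def2-TZVP//B3LYP-D3(BJ)/def2-SVP in the gas phase, energies are told in electronic energy and a barrier is measured from the separated molecules, save where something else is named. The saddle point stands at a barrier of 21.5 kcal/mol above the separated molecules, in electronic energy at ωB97M-V/def2-TZVP//B3LYP-D3(BJ)/def2-SVP in the gas phase. On this climb, the blind forecast of 33.0 kcal/mol for the barrier in electronic energy above the separated molecules at ωB97M-V/def2-TZVP//B3LYP-D3(BJ)/def2-SVP in the gas phase came out 11.5 kcal/mol too high.

Let us hold the geometries still and change the method. One set of structures, the saddle point and the minima on both sides as optimised at B3LYP-D3(BJ)/def2-SVP, gives a barrier in electronic energy above the separated molecules in the gas phase of 11.9 kcal/mol at B3LYP-D3(BJ)/def2-SVP, 22.6 kcal/mol at B3LYP/6-31G(d), 19.6 kcal/mol at B3LYP-D3(BJ)/def2-TZVP, 10.8 kcal/mol at PBE0-D3(BJ)/def2-SVP and 21.5 kcal/mol at ωB97M-V/def2-TZVP. Level by level, with B3LYP-D3(BJ)/def2-SVP as the reference, B3LYP/6-31G(d)//B3LYP-D3(BJ)/def2-SVP gives a barrier, counted from the separated molecules, that is 10.7 kcal/mol higher, in electronic energy in the gas phase. Next on the board, with B3LYP-D3(BJ)/def2-SVP as the reference, B3LYP-D3(BJ)/def2-TZVP//B3LYP-D3(BJ)/def2-SVP gives a barrier, counted from the separated molecules, that is 7.7 kcal/mol higher, in electronic energy in the gas phase. Last, with B3LYP-D3(BJ)/def2-SVP as the reference, PBE0-D3(BJ)/def2-SVP//B3LYP-D3(BJ)/def2-SVP gives a barrier, counted from the separated molecules, that is 1.1 kcal/mol lower, in electronic energy in the gas phase.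

Now we turn to where the step leads. The two minima show a reaction energy of -21.3 kcal/mol between the minima at the two ends of the path, in electronic energy at ωB97M-V/def2-TZVP//B3LYP-D3(BJ)/def2-SVP in the gas phase. The geometry's own level gives a reaction energy of -19.8 kcal/mol between the minima at the two ends of the path, in electronic energy at B3LYP-D3(BJ)/def2-SVP in the gas phase. The separate molecules show a reaction energy of -31.2 kcal/mol between the separate, relaxed molecules of the two sides, in electronic energy at ωB97M-V/def2-TZVP//B3LYP-D3(BJ)/def2-SVP in the gas phase. For that quantity, the blind forecast of -18.0 kcal/mol for the reaction energy in electronic energy between the separate, relaxed molecules of the two sides at ωB97M-V/def2-TZVP//B3LYP-D3(BJ)/def2-SVP in the gas phase came out 13.2 kcal/mol too high.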